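Let us begin with what the forecaster could see: the structures, the bonds that change, the level, the medium and the question. It could see no number of the calculation. We put the same thing on the board: `C=[C:3](C/[C:4](C)=[CH:9]\C)[CH:1]=O>>C=[C:3]1C[C:4]1(C)[CH:9](C)[CH:1]=O`.

Take the left side slowly. C3 carries a methylene end, the formyl carbon C1 and a chain carbon that leads to C4. C4 bears a methyl group and is double-bonded to C9, which bears a methyl group of its own. On the right side, C3-C4 closes a three-membered ring, C1-C9 is a new bond and C3-C1 is lost. C4-C9 drops to a single bond. So two bonds form and one breaks, all in the same step.

The forecaster reasoned that breaking C3-C1 would be costly, with that bond conjugated to both the methylene and the carbonyl. It thought the pi system of the acyl group would spread some radical character at C1. The forecaster expected that help to leave the need for a four-centre, bond-switching geometry in place. The forecaster concluded that the barrier should be that of an unassisted acyl migration.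

For the contacts, the forecaster pictured C1 coming in from above the alkene plane, and it reasoned that C1-C9 would stay fairly long. C3-C4 should be somewhat shorter, since the tether would hold those two atoms close.

The forecaster argued that the methyl groups on C4 and C9 would ease any partial positive or radical character at C4, and that this would keep the transition state from coming very late. The new ring and the lost conjugation between formyl group and methylene should weigh on the other side. The forecaster concluded that breaking and forming would be balanced, with a central transition state.

Now we turn to the calculation: what follows is electronic energy at ωB97M-V/def2-TZVP on geometries from B3LYP-D3(BJ)/def2-SVP in the gas phase wherever nothing else is named, with each barrier counted from the minimum at the reactant end of the path. The saddle point carries a single imaginary frequency of 686i cm-1. How high is the climb? The barrier in electronic energy above the minimum at the reactant end of the path in the gas phase, always with the saddle point and the minima on both sides as optimised at B3LYP-D3(BJ)/def2-SVP, comes to 75.4 kcal/mol at B3LYP-D3(BJ)/def2-SVP, 75.3 kcal/mol at M06-2X/def2-TZVP and 75.6 kcal/mol at ωB97M-V/def2-TZVP. The blind forecast of 42.0 kcal/mol for the barrier in electronic energy above the minimum at the reactant end of the path at ωB97M-V/def2-TZVP//B3LYP-D3(BJ)/def2-SVP in the gas phase was 33.6 kcal/mol too low. Next on the board comes an 18.8 kcal/mol reaction energy in electronic energy between the minima at the two ends of the path at ωB97M-V/def2-TZVP//B3LYP-D3(BJ)/def2-SVP in the gas phase.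

Now the geometry, beginning with the ring closure. The optimised structures have C3-C4 at 1.48 Å at the product end of the path and C3-C4 at 1.80 Å at the transition state. The forecast of 2.05 Å for C3-C4 was 0.25 Å too long. We do the same for the other new bond, which shows C1-C9 at 1.52 Å at the product end of the path and C1-C9 at 1.63 Å at the transition state. On the contact to the formyl carbon, the forecast of 2.25 Å for C1-C9 was 0.62 Å too long. The bond that breaks has C3-C1 at 1.49 Å at the reactant end of the path and C3-C1 at 1.68 Å at the transition state.

We need a scale for the next question: charges are IAO charges and bond orders are Wiberg bond orders in the IAO basis, at B3LYP-D3(BJ)/def2-SVP. At the saddle point we write down a bond order of 0.43 for C3-C4 at the transition state, a bond order of 0.80 for C1-C9 and a bond order of 0.71 for C3-C1. The alkene bond has a bond order of 1.05 for C4-C9.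

How far has each bond come? C1-C9 has made 83% of its change in bond order, and C3-C4 has made 43% of its change in bond order. C3-C1 has made 32% of its change in bond order. The three forming and breaking bonds have made 52% of their change in bond order on average. The calculation also assigns a synchronicity of 0.71 at the transition state. The blind forecast that the transition state would be central holds: the saddle point is central.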